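`Fc1cccc(-c2cccc[c:6]2[N+:5]#[C-:4])c1`

A: C6 is a carbon of a benzene ring, and it carries N5, which is triply bonded to the terminal carbon C4. N5 bears the formal positive charge, C4 the formal negative one. The ring carbon next to C6 carries a second benzene ring, and that ring has one fluorine, meta to the bond between the two rings. The whole step as drawn: `Fc1cccc(-c2cccc[c:6]2[N+:5]#[C-:4])c1>>Fc1cccc(-c2cccc[c:6]2[C:4]#[N:5])c1`.

B: So what changes at C6?

A: C6-C4 forms and C6-N5 breaks. C4 and N5 remain bonded to each other, and in the product C4 is the atom on the ring. The step drawn here, read from left to right, is a rearrangement of an isocyanide to a nitrile.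

B: Where was the geometry found?

A: The saddle point and the minima on both sides were optimised at B3LYP-D3(BJ)/def2-SVP. Both B3LYP-D3(BJ)/def2-TZVP and M06-2X/def2-TZVP are single points on those geometries.

B: Then two questions are open. How high is the saddle point above the reactant at each level? And how much energy lies between the two sides?

A: What follows is electronic energy at B3LYP-D3(BJ)/def2-SVP in the gas phase wherever nothing else is named, with each barrier counted from the reactant at its lowest located minimum. For this step the calculation finds a 42.2 kcal/mol barrier in electronic energy above the reactant at its lowest located minimum at B3LYP-D3(BJ)/def2-SVP in the gas phase.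

B: And the first single point?

A: It brings a 39.7 kcal/mol barrier in electronic energy above the reactant at its lowest located minimum at B3LYP-D3(BJ)/def2-TZVP//B3LYP-D3(BJ)/def2-SVP in the gas phase.

B: The second?

A: There the step has a 38.2 kcal/mol barrier in electronic energy above the reactant at its lowest located minimum at M06-2X/def2-TZVP//B3LYP-D3(BJ)/def2-SVP in the gas phase.

B: Now the two sides of the reaction, in the same order.

A: Optimisation level first: the step comes out with a -19.4 kcal/mol reaction energy in electronic energy between the separate, relaxed molecules of the two sides at B3LYP-D3(BJ)/def2-SVP in the gas phase. The first single point brings a -21.1 kcal/mol reaction energy in electronic energy between the separate, relaxed molecules of the two sides at B3LYP-D3(BJ)/def2-TZVP//B3LYP-D3(BJ)/def2-SVP in the gas phase. The second brings a -19.5 kcal/mol reaction energy in electronic energy between the separate, relaxed molecules of the two sides at M06-2X/def2-TZVP//B3LYP-D3(BJ)/def2-SVP in the gas phase.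

B: Back to the saddle point. What separates the first single point from the barrier at the level of the geometry?

A: Set against B3LYP-D3(BJ)/def2-SVP, B3LYP-D3(BJ)/def2-TZVP//B3LYP-D3(BJ)/def2-SVP lowers the barrier, counted from the reactant at its lowest located minimum, by 2.5 kcal/mol, both in electronic energy in the gas phase.

B: And the second single point?

A: Set against B3LYP-D3(BJ)/def2-SVP, M06-2X/def2-TZVP//B3LYP-D3(BJ)/def2-SVP lowers the barrier, counted from the reactant at its lowest located minimum, by 4.0 kcal/mol, both in electronic energy in the gas phase.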